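`C/[CH:8]=[CH:3]/[CH2:7][B-:6](F)(F)[N+:4](C1CC1)=[CH2:1]>>C[C@H:8]([CH2:1][N:4](C1CC1)[B:6](F)F)[CH:3]=[CH2:7]`

`CC(C)[N+:4](=[CH2:1])[B-:6](F)(F)[CH2:7]/[CH:3]=[CH:8]/C>>CC(C)[N:4]([CH2:1][C@H:8](C)[CH:3]=[CH2:7])[B:6](F)F`

Read from left to right, both reactions drawn here are of one class: each is a transfer of the allyl group from boron to the imine carbon within the adduct of an allylborane with an imine, over a ring of six, giving an aminoborane.

Swap one group on nitrogen and the cyclopropyl member becomes the isopropyl member; nothing else in the drawings differs except the configuration at C8 in the products, which is arbitrary, as each reaction gives both enantiomers. Each starting molecule is an adduct of boron and nitrogen. N4 carries the changed group and a double bond to the methylene carbon C1, and it is also bonded to B6. N4 is drawn with a plus charge and B6 with a minus charge. B6 holds two fluorines and a butenyl chain running through C7, C3 and C8, with a methyl group on C8.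

Both reactions make and break the same bonds. C8-C1 forms and C7-B6 breaks. In the same step, C8-C3 drops to a single bond, C3-C7 rises to a double bond and N4-C1 drops to a single bond.

The changed group sits on N4, outside the bonds that form and break, and N4 stands next to both C1, where the new bond forms, and B6, where a bond breaks.

The products are aminoboranes with no formal charges. N4 is bonded to C1, to B6 and to the cyclopropyl or isopropyl group. C1 is joined to C8, which carries the methyl group and the terminal alkene C3-C7.

Electronic energy and the gas phase apply to every barrier here; a barrier means, for both members, the height above the reactant at its lowest located minimum; gaps of 1.0 kcal/mol or less are left uncalled; both levels use one set of geometries, optimised at B3LYP-D3(BJ)/def2-SVP. The members are compared by their boat transition states, and the chair ones are left out.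

At B3LYP/def2-SVP the calculation gives 14.5 kcal/mol for the cyclopropyl member and 16.8 kcal/mol for the isopropyl member; the cyclopropyl member's is the lower by 2.3 kcal/mol.

At B3LYP-D3(BJ)/def2-SVP, the cyclopropyl member has a barrier of 11.8 kcal/mol and the isopropyl member one of 14.1 kcal/mol: the cyclopropyl member has the lower barrier, by 2.3 kcal/mol.

Going from B3LYP/def2-SVP to B3LYP-D3(BJ)/def2-SVP, the barrier of the cyclopropyl member moves by -2.7 kcal/mol, that of the isopropyl member by -2.7 kcal/mol: taken as the isopropyl member's barrier less the cyclopropyl member's, the gap is +2.3 kcal/mol before the change and after, the same to the tenth.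

Across 213 counted pairs of 158 reactions in this class, the sizes of the moves have these medians: 1.5 kcal/mol for a barrier, 0.4 kcal/mol for a gap; for eight of ten gaps the move is 1.4 kcal/mol or less; where the gap is called at B3LYP/def2-SVP, in 131 pairs, the order holds at B3LYP-D3(BJ)/def2-SVP in 116, turns in none and is too close to call in 15; the class's count takes in this pair too.

Where a further pair of the class comes in, take the gap at B3LYP/def2-SVP as the estimate of the gap at B3LYP-D3(BJ)/def2-SVP, usually to within 1.4 kcal/mol; a single barrier is another matter: its median move, 1.5 kcal/mol, is at least twice the gap's, 0.4 kcal/mol; these numbers leave aside how near either level comes to the truth.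

Worked on this pair: a move of 0.0 kcal/mol, within the allowance of 1.4 kcal/mol; the cyclopropyl member has the lower barrier at B3LYP/def2-SVP and at B3LYP-D3(BJ)/def2-SVP alike: the order holds.

How often such an estimate holds was counted on some computed cases of the class; for further cases it may hold less often.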